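The forecaster saw the structures, the bonds that change, the level and the medium, and it saw no number from the calculation: no energy, no length, no charge. Partner A is `[CH:2]#[N+:5][S-:9]`, which bears C2, N5 and S9, and partner B is `[CH:7]#[CH:8]`, which bears C7 and C8. As drawn, partner A is a chain of three heavy atoms with N5 between C2 and S9, and C2-N5 is a triple bond. Partner B is a triple bond between C7 and C8, with one hydrogen on each carbon. The new bonds are C2-C7 and S9-C8. The product is drawn as a five-membered ring in which nitrogen and sulfur stand next to each other. How high the barrier lies and how long the new bonds are at the saddle point stayed hidden from the forecaster.

The forecaster reasoned that the large and polarizable sulfur end and a small frontier-orbital gap should make the interaction with partner B favourable from both directions. It reasoned that partner B should bring no electronic bias of its own. The forecaster expected the barrier in enthalpy to sit well below those of more stabilized partners of the same type. The forecaster expected a strong release of energy on forming the ring. The forecaster concluded that such a ring closure should have an early transition state with long forming bonds. Both distances were expected to lie well away from their final values. The forecaster reasoned that C2-C7 should be the shorter of the two forming bonds, with both of its atoms from the second row. It reasoned that S9 should stay at a considerably greater distance from C8, with a larger atom, a longer equilibrium length and a more diffuse orbital.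

Now to the calculation. What follows is enthalpy at PBE0-D3(BJ)/def2-TZVP on geometries from B3LYP-D3(BJ)/def2-SVP in the gas phase wherever nothing else is named, with each barrier counted from the separated molecules. The reaction as a whole comes out with a -94.0 kcal/mol reaction energy in enthalpy between the separate, relaxed molecules of the two sides at PBE0-D3(BJ)/def2-TZVP//B3LYP-D3(BJ)/def2-SVP in the gas phase. The saddle point between the two sides has a single imaginary frequency of 386i cm-1. At that saddle point, the 10.9 kcal/mol of electronic energy to distort partner A, the 4.5 kcal/mol of electronic energy to distort partner B and the electronic interaction energy of -9.8 kcal/mol between them add up to the barrier of 5.6 kcal/mol in electronic energy above the separated molecules at B3LYP-D3(BJ)/def2-SVP in the gas phase. For the height of the climb in enthalpy, on the geometries optimised at B3LYP-D3(BJ)/def2-SVP, the saddle point's and those of the minima on both sides, the barrier in enthalpy above the separated molecules in the gas phase comes to 5.6 kcal/mol at B3LYP-D3(BJ)/def2-SVP, 9.0 kcal/mol at B3LYP/6-31G(d), 4.9 kcal/mol at B3LYP-D3(BJ)/6-31G(d), 10.6 kcal/mol at ωB97X-D/def2-TZVP and 5.9 kcal/mol at PBE0-D3(BJ)/def2-TZVP. The blind forecast of 10.0 kcal/mol for the barrier in enthalpy above the separated molecules at PBE0-D3(BJ)/def2-TZVP//B3LYP-D3(BJ)/def2-SVP in the gas phase lies 4.1 kcal/mol over the calculated value.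

The optimised transition state has a C2-C7 distance of 2.27 Å at the transition state. The forecast of 2.25 Å for C2-C7 is 0.02 Å shorter than the calculated value and counts as a hit. The sulfur end shows an S9-C8 distance of 2.87 Å. The forecast of 2.60 Å for S9-C8 is 0.27 Å shorter than the calculated value. The finished ring has a C2-C7 distance of 1.43 Å at the product end of the path and an S9-C8 distance of 1.72 Å.

The next question is the progress of the bonds. The bond orders are of Wiberg's kind, in the IAO basis and the charges are IAO charges, at B3LYP-D3(BJ)/def2-SVP. The forming bonds appear with C2-C7 with a bond order of 0.24 at the transition state and S9-C8 with a bond order of 0.21. The remaining two bonds stand with C2-N5 with a bond order of 2.26 and C7-C8 with a bond order of 2.71. On the sulfur atom, the path goes from a charge of -0.08 e on S9 at the reactant end of the path to a charge of 0.02 e on S9 at the transition state. Across the two molecules, the saddle point holds a net charge of 0.02 e on partner A at the transition state and a net charge of -0.02 e on partner B at the transition state. On the scale of bond order, C2-C7 stands at 19% of its change in bond order at the transition state, and S9-C8 stands at 16% of its change in bond order. The two forming bonds have made 18% of their change in bond order on average. The blind forecast that the transition state would be early holds: this is an early transition state. For steps much like this one the more reliable ωB97M-V/def2-TZVP puts the reaction energy about 4 kcal/mol higher than PBE0-D3(BJ)/def2-TZVP does, which would make it about -90 kcal/mol in enthalpy for this step.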